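`CCC[C:9]#[N+:8][S-:5].C1CC1[CH:4]=[CH2:2]>>CCC[C:9]1=[N:8][S:5][C@@H:4](C2CC2)[CH2:2]1`

`CCC[C:9]#[N+:8][S-:5].c1coc([CH:4]=[CH2:2])c1>>CCC[C:9]1=[N:8][S:5][C@@H:4](c2ccco2)[CH2:2]1`

Read from left to right, both reactions drawn here are of one class: each is a 1,3-dipolar cycloaddition of a nitrile sulfide to an alkene.

Both reactions start from the same nitrile sulfide: a propyl chain on C9, a triple bond C9-N8 as drawn, and S5 bonded to N8, with a formal plus charge on N8 and a formal minus charge on S5. The partner in each case is an alkene with a bare methylene end, C2, and a C4 that carries one hydrogen and the group. The same two new bonds form in the cyclopropyl member and the 2-furyl member: C9-C2 joins the nitrile carbon to the methylene end, and S5-C4 joins the sulfur to the substituted alkene carbon. No bond breaks outright. As drawn, C9-N8 drops to a double bond and C2-C4 drops to a single bond. The one change is the group on C4, an atom that gains a bond. In the cyclopropyl member that group is a ring of three carbons. In the 2-furyl member it is a ring of four carbons and one oxygen, attached through the carbon next to the oxygen. Each product is a five-membered ring with sulfur and nitrogen as neighbours. That ring keeps the propyl chain on C9 and the changed group on C4, a stereocentre as drawn.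

The two barriers have one kind of zero: the separated molecules; every barrier below is an electronic energy in the gas phase; two barriers that lie 1.0 kcal/mol or less apart count as too close to call; no structure is optimised anew for either level: the geometries are those of B3LYP-D3(BJ)/def2-SVP.

For the cyclopropyl member the barrier at B3LYP-D3(BJ)/def2-SVP is 4.2 kcal/mol, for the 2-furyl member it is 2.0 kcal/mol: the two lie 2.2 kcal/mol apart, and the 2-furyl member has the lower barrier.

At ωB97M-V/def2-TZVP one finds a barrier of 9.7 kcal/mol for the cyclopropyl member and of 8.6 kcal/mol for the 2-furyl member: the two lie 1.1 kcal/mol apart, and the 2-furyl member has the lower barrier.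

Set against B3LYP-D3(BJ)/def2-SVP, ωB97M-V/def2-TZVP moves the cyclopropyl member's barrier by +5.5 kcal/mol and the 2-furyl member's by +6.6 kcal/mol; taken as the 2-furyl member's barrier less the cyclopropyl member's, the gap is -2.2 kcal/mol at B3LYP-D3(BJ)/def2-SVP and -1.1 kcal/mol at ωB97M-V/def2-TZVP, a move of 1.1 kcal/mol.

For the 522 pairs counted in this class, which 364 reactions make up, by size, the median move is 5.1 kcal/mol for a barrier and 0.4 kcal/mol for a gap, and eight gaps of ten move by 0.8 kcal/mol or less; of the 284 pairs whose gap is called at B3LYP-D3(BJ)/def2-SVP, the order is kept at ωB97M-V/def2-TZVP by 243, turned round by none and too close to call for 41; the count holds this pair too.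

Should a further pair of this class come up, take the gap at B3LYP-D3(BJ)/def2-SVP as the estimate of the gap at ωB97M-V/def2-TZVP, usually to within 0.8 kcal/mol; a barrier by itself moves by 5.1 kcal/mol in the median, at least twice as far as a gap (0.4 kcal/mol); what is counted is how the change of level carries through a pair, not the error of either level.

With 1.1 kcal/mol, the move of this pair's gap lies beyond the 0.8 kcal/mol that eight of ten keep; the 2-furyl member has the lower barrier at B3LYP-D3(BJ)/def2-SVP and at ωB97M-V/def2-TZVP alike: the order holds.

How often such an estimate holds was counted on some computed cases of the class; for further cases it may hold less often.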